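`CS[C:6]([O:9][C@@H:4](CC(F)F)[CH2:2]C)=[S:5]`

The bonds H2-S5, H2-C2 and C4-O9 are the ones to make or break in `CS[C:6]([O:9][C@@H:4](CC(F)F)[CH2:2]C)=[S:5]>>C/[CH:2]=[CH:4]/CC(F)F.CS[C:6](=[O:9])[SH:5]`.

As drawn, from left to right, this step is a Chugaev elimination.

What stands on the left? The xanthate ester `C[CH2:2][C@H:4](CC(F)F)[O:9][C:6](=[S:5])SC`. Its C6 is double-bonded to S5 and carries a methylthio group and O9, and O9 links C6 to C4. C4 is a stereocentre as drawn, with one hydrogen, a difluoroethyl group and C2 as its other partners. C2 carries a methyl group, H2 and one further hydrogen.

What stands on the right? Two molecules. The alkene `C/[CH:2]=[CH:4]/CC(F)F` is trans as drawn, with a methyl group on C2 and a difluoroethyl group on C4. The second molecule, `CS[C:6](=[O:9])[SH:5]`, is a dithiocarbonate with a methylthio group on C6.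

Which bonds are new, and which are gone? H2 passes from C2 to S5: H2-C2 breaks and H2-S5 forms. C4-O9 breaks, and this parts the two product molecules. C2-C4 rises to a double bond, O9-C6 rises to a double bond, and C6-S5 drops to a single bond.

Which atoms make up the ring of the transition state? S5, C6, O9, C4, C2 and H2, a ring of six atoms.

The two levels differ in how the energy is computed, not in the structures: the geometries are those of B3LYP-D3(BJ)/def2-SVP; reaction energies are differences between the separate, relaxed molecules of the two sides; the energies are electronic, in the gas phase.

At M06-2X/def2-TZVP this step's reaction energy is 11.8 kcal/mol; at ωB97M-V/def2-TZVP it is 11.2 kcal/mol: a shift of -0.6 kcal/mol.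

Among the 224 steps counted for this class, the median shift is -0.8 kcal/mol, with eight of ten between -1.3 kcal/mol and -0.3 kcal/mol; among those counted, this step lies inside that span.

For a further step in this class, the reaction energy at ωB97M-V/def2-TZVP is estimated as the one at M06-2X/def2-TZVP less 0.8 kcal/mol, with a margin of 0.5 kcal/mol, that span's farthest reach from its median; such a margin covers the move from one level to the other and says nothing of the error left at the second; a margin of more than half the median (0.5 kcal/mol on 0.8 kcal/mol) leaves the sign of the shift settled in eight cases of ten and its size open between -1.3 kcal/mol and -0.3 kcal/mol: what carries over is which way, not how far.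

For this step the rule yields 11.8 kcal/mol less 0.8 kcal/mol, that is 11.0 kcal/mol; the value computed at ωB97M-V/def2-TZVP is 11.2 kcal/mol, a gap of 0.2 kcal/mol, inside the margin; taken over unchanged, the value at M06-2X/def2-TZVP would lie 0.6 kcal/mol from the one at ωB97M-V/def2-TZVP.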